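Question: for the insertion of `[CH2:6]=[O:7]` into the nitrogen-methyl bond of `C=[N:5][CH3:1]` to give `C=NCOC`, describe how the bonds change along the reaction path, where the transition state lies and how high the barrier is.

The reacting atoms form a ring of four atoms: N5, C6, O7 and C1. With labels the reaction is `[O:7]=[CH2:6].C=[N:5][CH3:1]>>C=[N:5][CH2:6][O:7][CH3:1]`. In the imine, N5 carries the methyl carbon C1 and is doubly bonded to a methylene carbon that takes no part in the ring. In the aldehyde, C6 is doubly bonded to O7. The product has the chain N5, C6, O7, C1, so the list of changes can be read off the drawings. C6-N5 forms. C1-O7 forms. C1-N5 breaks. C6-O7 drops to a single bond. The methyl group therefore leaves nitrogen and arrives on oxygen, while the aldehyde carbon takes its place on nitrogen.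

Three things are open. Do these bonds change in one stage, and in which sequence? Where along the path does the transition state come? How high is the barrier?

Two conventions are needed for the answer. For the electronic measures, the bond orders are of Wiberg's kind, in the IAO basis and the charges are IAO charges. For the energies, barriers are counted from the complex of the two partners; unless something else is named they are given in electronic energy, in the gas phase, at B3LYP-D3(BJ)/def2-SVP.

The path is followed from the reactant end. The thing to look at is the distance between nitrogen and the aldehyde carbon, set against the two bonds to the methyl carbon. In the calculation, 26% into the stretch of the path in which the bonds change, the electronic energy at B3LYP-D3(BJ)/def2-SVP in the gas phase stands at 16.8 kcal/mol above the complex of the two partners; C6-N5 is 1.79 Å long (bond order 0.46), C1-O7 is 2.58 Å long (0.01), C1-N5 is 1.45 Å long (1.00).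

The next thing to look at is the methyl carbon, which stands between the nitrogen it leaves and the oxygen it joins. How long are its two bonds near the top of the profile, and what has become of the bond from nitrogen to the aldehyde carbon there? The computed path answers with a point close to the summit: 75% into that stretch the energy stands at 65.0 kcal/mol; C6-N5 is 1.47 Å long (bond order 0.93), C1-O7 is 2.05 Å long (0.48), C1-N5 is 2.05 Å long (0.41).

As for the shape of the profile, the path runs in one stage. On the place of the summit, the transition state comes at 73% of the stretch of the path in which the bonds change, and judged by how far the bond changes have come, the transition state is late.

On the sequence of the new bonds, along the path C1-O7 lags behind C6-N5. For the breaking bond, along the path C1-N5 lags behind C6-N5.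

There remains the height of the climb. The optimised saddle point gives a 65.4 kcal/mol barrier in electronic energy above the complex of the two partners at B3LYP-D3(BJ)/def2-SVP in the gas phase. A single-point energy on the same geometry yields a 67.0 kcal/mol barrier in electronic energy above the complex of the two partners at ωB97M-V/def2-TZVP//B3LYP-D3(BJ)/def2-SVP in the gas phase.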